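Notes to self on this pair. Start with the drawing, the methyl member: `C[C:9]#[N+:3][O-:7].CO[C:2]1=[CH:5]CCCC1=O>>CO[C@@:2]12C(=O)CCC[C@@H:5]1[C:9](C)=[N:3][O:7]2`. The nitrile oxide `C[C:9]#[N+:3][O-:7]` carries a methyl group on C9, with N3 and O7 beyond it. The partner `CO[C:2]1=[CH:5]CCCC1=O` is a ring of six atoms with a double bond joining C2 and C5. C2 also bears a methoxy group and is bonded to the ketone carbon, while C5 carries a hydrogen. The other member keeps this ring partner and swaps the methyl group for a trifluoromethyl group, giving `[O-:7][N+:3]#[C:9]C(F)(F)F`. So the one change sits directly on C9, an atom that takes a new bond. Two bonds form, C9-C5 and O7-C2, and the product `CO[C@:2]12[O:7][N:3]=[C:9](C)[C@H:5]1CCCC2=O` has a new ring of five atoms: C9, N3, O7, C2 and C5.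

The forecaster reasoned that the trifluoromethyl group would lower the dipole's empty orbital and make C9 more electrophilic. It reasoned that C5 would be the nucleophilic end of the alkene. The forecaster expected the flow from the alkene's filled orbital into that empty orbital to be the main interaction, and it thought the trifluoromethyl group would strengthen it. A methyl group should raise the empty orbital and weaken that interaction. The forecaster concluded that the trifluoromethyl member would have the lower barrier, and it guessed the size of the gap.

One convention for these notes: unless the sentence names something else, read every energy as electronic energy at ωB97M-V/def2-TZVP on geometries from B3LYP-D3(BJ)/def2-SVP in the gas phase and every barrier as measured from the separated molecules. The blind forecast that the trifluoromethyl member would have the lower barrier holds: the barrier in electronic energy above the separated molecules at ωB97M-V/def2-TZVP//B3LYP-D3(BJ)/def2-SVP in the gas phase for the trifluoromethyl member, 10.0 kcal/mol, is lower than that for the methyl member, 11.2 kcal/mol. On the size of the gap, the blind forecast of 3.5 kcal/mol for the gap by which the trifluoromethyl member would lie below the other, both barriers taken in electronic energy above the separated molecules at ωB97M-V/def2-TZVP//B3LYP-D3(BJ)/def2-SVP in the gas phase, came out 2.3 kcal/mol too large. In the calculation, the barrier in electronic energy above the separated molecules at ωB97M-V/def2-TZVP//B3LYP-D3(BJ)/def2-SVP in the gas phase of the methyl member lies 1.2 kcal/mol above that of the trifluoromethyl member. For comparison, the barrier in electronic energy above the separated molecules at B3LYP-D3(BJ)/def2-SVP in the gas phase for the trifluoromethyl member, 2.3 kcal/mol, is lower than that for the methyl member, 4.6 kcal/mol.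

Now the two transition states. The bond orders are of Wiberg's kind, in the IAO basis, at B3LYP-D3(BJ)/def2-SVP. The transition state is early in both members. Start at C9, where the group sits, and take C9-C5 with its partner bond: the methyl saddle point has C9-C5 at 2.19 Å and O7-C2 at 2.57 Å at the transition state of the methyl member, and the trifluoromethyl one has C9-C5 at 2.22 Å and O7-C2 at 2.72 Å at the transition state of the trifluoromethyl member. The two members are about the same in the C9-C5 distance, the share of its change in bond order that C9-C5 has made and the share of its change in bond order that O7-C2 has made, all at the transition state. Setting the two bonds of each member against each other: C9-C5 is further along than O7-C2 at the transition state of the methyl member, and at the transition state of the trifluoromethyl member, O7-C2 is less advanced than C9-C5.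

At the product end of the step, the reaction energy in electronic energy between the separate, relaxed molecules of the two sides at ωB97M-V/def2-TZVP//B3LYP-D3(BJ)/def2-SVP in the gas phase for the trifluoromethyl member, -56.3 kcal/mol, is lower than that for the methyl member, -49.6 kcal/mol. Back to the transition states and the bond at C2: O7-C2 at the transition state of the trifluoromethyl member, 2.72 Å, is longer than that bond at the transition state of the methyl member, 2.57 Å.

Does the O7-C2 distance at the transition state go along with the barrier here?

In this pair the lower barrier in electronic energy above the separated molecules at ωB97M-V/def2-TZVP//B3LYP-D3(BJ)/def2-SVP in the gas phase goes with the longer O7-C2 distance at the transition state.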